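On seeing `O=[N+]([O-])c1ccc([N:1]=[N+:4]=[N-:6])cc1.C[Se][CH:5]=[CH2:9]>>C[Se][C@H:5]1[N:6]=[N:4][N:1](c2ccc([N+](=O)[O-])cc2)[CH2:9]1`, the forecaster reasoned that the nitro group para to the azide should make the azide the electrophilic partner. The step drawn here, read from left to right, is a 1,3-dipolar cycloaddition of an azide to an alkene. Partner A is `[N-:6]=[N+:4]=[N:1]c1ccc([N+](=O)[O-])cc1`, which bears N1, N4 and N6, and partner B is `[CH2:9]=[CH:5][Se]C`, which bears C5 and C9. In the drawing, N1 carries the aryl ring, N6 is the terminal nitrogen of the azide, and N4 stands between them. The aryl ring bears the nitro group para to N1. C5 carries the selenium, which in turn carries a methyl group, and C9 is the methylene end of the alkene. The two bonds that form are N1-C9 and N6-C5, and they close a ring of five atoms in the product. N1-N4 and C9-C5 each drop to a single bond in that ring.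

The forecaster argued that the selenium lone pair should raise the highest occupied orbital of the alkene and place its largest coefficient on C9. It reasoned that the main interaction would be the alkene donating into the azide. The forecaster mistook N1 for the electrophilic site, which in an azide is the terminal nitrogen, here N6, and inferred that N1 would meet C9, the nucleophilic end of the alkene. The forecaster expected N1-C9 to be the shorter contact of the two and the more developed. N6-C5 should trail it, since the forecaster judged that the selenium lone pair would reduce the nucleophilicity of C5. The barrier should be eased somewhat by this push-pull polarization, while the entropic penalty of bringing two molecules together should still weigh on the free energy. The forecaster concluded that both bonds would stand short of their final single-bond lengths in a strongly exergonic reaction, and it judged that the transition state would be early.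

The optimised saddle point has N1-C9 measuring 2.13 Å at the transition state. The forecast of 2.10 Å for N1-C9 was 0.03 Å too short, which counts as a hit. The other forming contact in that structure is N6-C5 measuring 2.16 Å. The forecast of 2.30 Å for N6-C5 was 0.14 Å too long, which counts as a hit. In the finished ring the same two bonds come to N1-C9 measuring 1.46 Å at the product end of the path and N6-C5 measuring 1.47 Å. The saddle point itself carries a single imaginary frequency of 367i cm-1. N1-C9 makes up 37% of the stretching of the two forming bonds in the imaginary mode, and N6-C5 makes up 63% of the stretching of the two forming bonds in the imaginary mode.

The next question is how far the bonding between these atoms has moved. The bond orders are of Wiberg's kind, in the IAO basis and the charges are IAO charges, at B3LYP-D3(BJ)/def2-SVP. The path runs in one stage, and along the path N6-C5 and N1-C9 change together. The bond order of N1-C9 at the transition state, 0.34, and that of N6-C5, 0.35, are about the same. The bonds inherited from the reactants show a bond order of 1.37 for N1-N4 at the transition state, a bond order of 2.10 for N6-N4 and a bond order of 1.54 for C9-C5. On average the two forming bonds stand at 35% of their change in bond order. As to where the saddle point lies along the path, the blind forecast that the transition state would be early holds: this is an early transition state.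

For the energetics, what follows is free energy (harmonic, 1 atm) at ωB97M-V/def2-TZVP on geometries from B3LYP-D3(BJ)/def2-SVP in the gas phase, with each barrier counted from the separated molecules, wherever nothing else is named. Among the frontier orbitals of the separated molecules, partner B has the HOMO of partner B at -5.7 eV at B3LYP-D3(BJ)/def2-SVP, and partner A has the LUMO of partner A at -2.7 eV at B3LYP-D3(BJ)/def2-SVP. The opposite pairing rests on the HOMO of partner A at -7.1 eV at B3LYP-D3(BJ)/def2-SVP and the LUMO of partner B at -0.1 eV at B3LYP-D3(BJ)/def2-SVP. The gap from the HOMO of partner B to the LUMO of partner A at B3LYP-D3(BJ)/def2-SVP, 2.9 eV, is smaller than the gap from the HOMO of partner A to the LUMO of partner B at B3LYP-D3(BJ)/def2-SVP, 7.1 eV. On the charge between the molecules, partner B has given up 0.11 e of charge at the transition state, and partner A has taken up 0.11 e of charge at the transition state. Atom by atom, the calculation sets a charge of -0.24 e on N1 at the reactant end of the path against a charge of -0.16 e on N1 at the transition state. The methylene carbon shows a charge of -0.30 e on C9 at the reactant end of the path beside a charge of -0.24 e on C9 at the transition state. At the terminal nitrogen one finds a charge of -0.15 e on N6 at the reactant end of the path beside a charge of -0.15 e on N6 at the transition state. At the selenium-bearing carbon one finds a charge of -0.27 e on C5 at the reactant end of the path beside a charge of -0.27 e on C5 at the transition state.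

The cost of reshaping each molecule comes next. The electronic distortion energy of partner B at B3LYP-D3(BJ)/def2-SVP in the gas phase, 7.8 kcal/mol, is smaller than that of partner A, 22.2 kcal/mol. Set against those costs stands an electronic interaction energy of -15.7 kcal/mol between the two distorted partners at the transition state at B3LYP-D3(BJ)/def2-SVP in the gas phase. The 22.2 kcal/mol of electronic energy to distort partner A, the 7.8 kcal/mol of electronic energy to distort partner B and the electronic interaction energy of -15.7 kcal/mol between them add up to the barrier of 14.3 kcal/mol in electronic energy above the separated molecules at B3LYP-D3(BJ)/def2-SVP in the gas phase. Comparing the two sides of the drawn equation gives a reaction energy of -14.4 kcal/mol at ωB97M-V/def2-TZVP//B3LYP-D3(BJ)/def2-SVP in the gas phase, in free energy (harmonic, 1 atm), between the separate, relaxed molecules of the two sides. The climb to the saddle point comes out as a barrier of 33.3 kcal/mol at ωB97M-V/def2-TZVP//B3LYP-D3(BJ)/def2-SVP in the gas phase, in free energy (harmonic, 1 atm), above the separated molecules. The blind forecast of 25.0 kcal/mol for the barrier in free energy (harmonic, 1 atm) above the separated molecules at ωB97M-V/def2-TZVP//B3LYP-D3(BJ)/def2-SVP in the gas phase was 8.3 kcal/mol too low.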